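Which bonds have to be made, and which broken, in `C[C:7](C)=[N+:1]=[N-:5].c1cc(C[C:4]#[CH:2])co1>>C[C:7]1(C)[N:1]=[N:5][CH:2]=[C:4]1Cc1ccoc1`? C7-C4 and N5-C2 are the two new bonds, and no pair of atoms bonded on the left stands apart on the right.

The step drawn here, read from left to right, is a 1,3-dipolar cycloaddition of a diazo compound to an alkyne.

What does each molecule on the left bring to those bonds? In the diazo compound, C7 carries two methyl groups and a double bond to N1. N1 has a formal positive charge, and the terminal N5 has a formal negative charge. In the alkyne, C2 is the terminal carbon and carries a hydrogen, while C4 carries a methylene group. That methylene group links the alkyne to a furan ring, at a ring carbon separated from the ring oxygen by one other carbon.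

Which drawn bonds of the left side change? C7-N1 drops to a single bond. The triple bond C4-C2 is a double bond on the right.

What stands on the right? It is one neutral molecule, with a new ring of five atoms running C7, N1, N5, C2, C4. Neither N1 nor N5 bears a formal charge there.

One set of geometries, optimised at B3LYP-D3(BJ)/def2-SVP, serves both levels; reaction energies are differences between the separate, relaxed molecules of the two sides; the comparison is of electronic energies in the gas phase. This step's reaction energy is -48.6 kcal/mol at B3LYP/def2-SVP and -57.9 kcal/mol at B3LYP-D3(BJ)/def2-SVP, a shift of -9.3 kcal/mol. In this class, with 479 steps counted, the same change of level shifts the reaction energy by -7.3 kcal/mol in the median, by -9.5 kcal/mol to -5.5 kcal/mol in eight of ten; this step, one of those counted, lies inside that span. For a further step of this class, take 7.3 kcal/mol off the value at B3LYP/def2-SVP, and the result estimates its reaction energy at B3LYP-D3(BJ)/def2-SVP, usually to within 2.2 kcal/mol, as far as that span reaches from the median; the margin tells how well the one level can stand in for the other in this class, not how accurate either is. Applied to this step, the rule turns -48.6 kcal/mol into -55.9 kcal/mol (less 7.3 kcal/mol), against -57.9 kcal/mol at B3LYP-D3(BJ)/def2-SVP, 2.0 kcal/mol away, inside the margin.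

How often such an estimate holds was counted on some computed cases of the class; for further cases it may hold less often.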